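`CC(=O)O[C:5]1=[CH:3][C@H:4](C)[O:8]1>>CC(=O)O[C:5](/[CH:3]=[CH:4]/C)=[O:8]`

`C[Si](C)(C)C[C:5]1=[CH:3][C@H:4](C)[O:8]1>>C[Si](C)(C)C[C:5](/[CH:3]=[CH:4]/C)=[O:8]`

One class holds both reactions shown: taken from left to right as drawn, either one is a four-electron ring opening of a 2H-oxete.

The single change between the two reactions is the group on C5: an acetoxy group in the acetoxy member, a (trimethylsilyl)methyl group in the (trimethylsilyl)methyl member. The left-hand side of each reaction is a ring of four atoms, three carbons and one oxygen, with one carbon-carbon double bond in the ring. The right-hand side is an open chain. The O8-C4 bond breaks. C5-C3 drops to a single bond. O8-C5 rises to a double bond, and O8 is now a carbonyl oxygen. C3-C4 rises to a double bond, drawn trans, with C5 on C3 and the methyl group on C4 on opposite sides of it. C4 is a stereocentre on the left-hand side and is none on the right-hand side. The changed group sits directly on C5, an atom whose bonds change: on the ring carbon on the left-hand side, on the carbonyl carbon on the right-hand side. In the acetoxy member its oxygen atom is the one bonded to C5, and that oxygen carries the group's carbonyl carbon. In the (trimethylsilyl)methyl member a methylene carbon is bonded to C5, and that carbon carries the silicon.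

The four reaction energies are electronic energies, computed for the gas phase; either member's reaction energy is a difference between the reactant and the product, each at its lowest located minimum: right-hand side less left-hand side; the same structures, those optimised at B3LYP-D3(BJ)/def2-SVP, are used at both levels; two reaction energies within 1.0 kcal/mol of each other are too close to call; otherwise the more negative one is named as the lower.

The acetoxy member's reaction energy at B3LYP/def2-SVP amounts to -35.5 kcal/mol, the (trimethylsilyl)methyl member's to -27.5 kcal/mol: a difference of 8.0 kcal/mol, and the acetoxy member lies lower.

Taken at B3LYP-D3(BJ)/def2-SVP, the reaction energy is -35.5 kcal/mol in the acetoxy member's case and -28.2 kcal/mol in the (trimethylsilyl)methyl member's; the difference comes to 7.3 kcal/mol, and the lower value belongs to the acetoxy member.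

On paper, the (trimethylsilyl)methyl member's reaction forwards and the acetoxy member's backwards add up to an exchange, whose energy is the (trimethylsilyl)methyl member's reaction energy less the acetoxy member's.

The acetoxy member's reaction energy shifts by 0.0 kcal/mol between B3LYP/def2-SVP and B3LYP-D3(BJ)/def2-SVP; the (trimethylsilyl)methyl member's shifts by -0.7 kcal/mol; that takes the difference from +8.0 kcal/mol to +7.3 kcal/mol: a change of 0.7 kcal/mol.

For 368 pairs from 264 reactions of the class, one reaction energy shifts by 0.6 kcal/mol and a pair's difference by 0.3 kcal/mol (median sizes); in eight pairs out of ten the difference changes by 0.6 kcal/mol at most; 310 pairs can be ranked at B3LYP/def2-SVP, and at B3LYP-D3(BJ)/def2-SVP the ranking is unchanged in 297, reversed in none and lost, as too close, in 13; this pair is part of that count.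

If a further pair from the class is to be judged, take the difference as it stands at B3LYP/def2-SVP and use that value at B3LYP-D3(BJ)/def2-SVP: eight pairs out of ten stay within 0.6 kcal/mol; the ranking is kept in 297 of 310 ranked pairs; one reaction energy alone shifts by 0.6 kcal/mol in the median, at least double the 0.3 kcal/mol of a difference; agreement between the two settings is counted; the accuracy of either level is a separate matter.

The rule, applied to this pair, misses by 0.7 kcal/mol, outside the 0.6 kcal/mol allowed; and the acetoxy member keeps the lower reaction energy from B3LYP/def2-SVP to B3LYP-D3(BJ)/def2-SVP.

How often such an estimate holds was counted on some computed cases of the class; for further cases it may hold less often.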